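`N[CH:5]([C:7](=O)O)[CH2:3][OH:8]`

I fix on C5-C7, a bond that breaks when this chain opens. In `NC(CO)C(=O)O` it ties the carbon with the amino group to the carboxyl carbon. I write the labels in: `N[CH:5]([C:7](O)=[O:9])[CH2:3][OH:8]`. C5 bears the amino group, the carboxyl carbon C7 and the methylene carbon C3. C3 bears the hydroxyl oxygen O8. C7 bears a doubly bonded oxygen, O9, and a hydroxyl group of its own. I have three still pictures for each step: reactant side, saddle point, product side. I work from those.

What changes between the opening pictures? I commit: in step 1 C7-O8 forms and C5-C7 and C3-O8 break. The reacting atoms C7, C5, C3 and O8 form a ring of four at the saddle point. Now I read the product side off the drawings. In the reactant O8 is bonded to C3. In the products it is bonded to C7. C7 then has three oxygen neighbours, and the molecule is carbonic acid, `O=C(O)O`, with labels `O[C:7](=[O:9])[OH:8]`. C5 and C3 make up the other molecule, with the amino group on C5. C5-C3 rises to a double bond in the drawing. That molecule is vinylamine, `C=CN`, with labels `N[CH:5]=[CH2:3]`. One molecule has become two.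

How far has each of these bonds come at the saddle point? I need a measure for that: by bond order is meant the Wiberg bond order in the IAO basis, by charge the IAO charge, at B3LYP-D3(BJ)/def2-SVP on the data set's geometries. For the new bond the calculation finds a C7-O8 bond order of 0.67 at the saddle point of step 1. The two breaking bonds show a C5-C7 bond order of 0.51 and a C3-O8 bond order of 0.37. Between the two carbons of the coming alkene there is a C5-C3 bond order of 1.27. The optimised geometry has C7-O8 at 1.58 Å and C5-C7 at 1.85 Å and C3-O8 at 1.97 Å.

I want to carry my labels into the next entry. That needs a word of caution.

An atom keeps its label through the whole chain. Among like atoms of a molecule, which one carries a label on is our convention, no finding.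

Now the second step. Its reactant side is the pair I have just drawn, `[O:9]=[C:7](O)[OH:8]` and `[CH2:3]=[CH:5]N`. By label, C7 is the carbon of carbonic acid and O9 is its doubly bonded oxygen. C5 and C3 are the two alkene carbons, and C5 holds the amino group. Which atoms join? I commit: in step 2 C7-C5 and O9-C3 form. The reacting atoms C7, C5, C3 and O9 form a ring of four at the saddle point. The product side is one molecule, `NC1COC1(O)O`, with labels `N[CH:5]1[C:7](O)([OH:8])[O:9][CH2:3]1`. I read a four-membered ring off it: three carbons and one oxygen. C7 sits in that ring and bears two hydroxyl groups, one of them with O8. C5 sits next to it and bears the amino group. C5-C3 drops to a single bond in the drawing. C7-O9 drops to a single bond as well. Two molecules have become one.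

How far has each new bond come at this saddle point? The computed bond orders are a C7-C5 bond order of 0.44 at the saddle point of step 2 and an O9-C3 bond order of 0.31. For the other two bonds of the ring I find a C5-C3 bond order of 1.25 and a C7-O9 bond order of 1.23. The optimised geometry has C7-C5 at 1.91 Å and O9-C3 at 2.02 Å.

I let one sentence take stock of the whole.

From the first structure to the last, by the labels: C7-O8 and O9-C3 are there at the end and were not at the start; C3-O8 was there at the start and is not at the end; C5-C7 breaks and forms again on the way.

Now the energies. How high does each saddle point stand, and on what footing?

The energies are electronic energies, without zero-point or thermal corrections; the level is B3LYP-D3/TZVP, the medium the gas phase; a barrier counts from the side before its step, each molecule optimised on its own.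

The RGD1 data set reports no path followed from any of these saddle points at a DFT level: it tied each to its reaction by a trained classifier; the energies, at B3LYP-D3/TZVP, are the set's; the bond orders and charges, at B3LYP-D3(BJ)/def2-SVP on its geometries, are ours.

We have joined these steps, which the data set holds as separate entries: one entry's product side is the next entry's reactant side, and its energies in the two entries agree within 0.05 kcal/mol. The numbers do not say that a molecule would take this road.

Step by step, in kcal/mol from the starting molecule, a minus sign for below: barrier 68.3, saddle point 68.3, products 16.0; barrier 57.1, saddle point 73.1, product 23.4.

My next questions are about the barriers, the way back and the close of the chain. On the barriers: the largest barrier is step 1's, 68.3 kcal/mol; the largest rise, 73.1 kcal/mol, runs from the starting molecule to step 2's saddle point: judged by electronic energy, no step of this chain is called the slowest. At the pair of molecules in the middle: from the products of step 1 the way back is lower than the way on: 52.2 kcal/mol back over step 1's saddle point, 57.1 kcal/mol on over step 2's. At the close: this chain ends 23.4 kcal/mol above the starting molecule.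

My remaining questions are about heights counted across the joint. For the second saddle point: step 2's barrier, 57.1 kcal/mol, is counted from the products of step 1, which lie 16.0 kcal/mol above the starting molecule: so the saddle point of step 2 lies 73.1 kcal/mol above the starting molecule. For the rise: from the starting molecule to the saddle point of step 2 this chain rises by 73.1 kcal/mol: the largest rise from any of its points to a later saddle point. And for the top: no point of this chain lies higher than the saddle point of step 2, 73.1 kcal/mol above the starting molecule.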